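`CC(=O)O[C:2]([CH:1]=[CH2:3])=[CH2:4].O=C[CH:8]=[CH2:7]`

Six carbons carry all of the change in this step: C1, C2, C3 and C4 of the diene `CC(=O)O[C:2]([CH:1]=[CH2:3])=[CH2:4]`, and C7 and C8 of the aldehyde partner `O=C[CH:8]=[CH2:7]`. At the saddle point these reacting atoms form a ring of six, in the endo arrangement, with the aldehyde carbonyl s-cis to the C8-C7 double bond. The diene has an acetoxy group on C2. The other partner has its aldehyde group on C8, while C7 is a plain methylene end.

Reading the drawn structures forward, C3-C8 forms and C4-C7 forms. C3-C1 drops to a single bond, C2-C4 drops to a single bond, and C8-C7 drops to a single bond. C1-C2 rises to a double bond. What comes out is `CC(=O)O[C:2]1=[CH:1][CH2:3][C@H:8](C=O)[CH2:7][CH2:4]1`, a cyclohexene with the acetoxy group on the ring double bond and the aldehyde group on a saturated carbon.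

For somebody planning with such a result, the open matter is the height of the climb, and any such height belongs to a named method. All structures of this step, the saddle point and the minima on both sides, were optimised at B3LYP-D3(BJ)/def2-SVP. The other methods were then applied as single points to those structures. By what amount does the barrier differ when each of them replaces the starting method? Which values come out in the end?

A word on the convention comes before any energy: what follows is electronic energy at B3LYP-D3(BJ)/def2-SVP in the gas phase wherever nothing else is named, with each barrier counted from the separated molecules.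

The shifts go by method name, beginning with the relative of the starting method. Set against B3LYP-D3(BJ)/def2-SVP, B3LYP/6-31G(d)//B3LYP-D3(BJ)/def2-SVP raises the barrier, counted from the separated molecules, by 9.5 kcal/mol, both in electronic energy in the gas phase. Next come the two calculations of the second family. Set against B3LYP-D3(BJ)/def2-SVP, M06-2X/6-31G(d)//B3LYP-D3(BJ)/def2-SVP raises the barrier, counted from the separated molecules, by 2.8 kcal/mol, both in electronic energy in the gas phase. Set against B3LYP-D3(BJ)/def2-SVP, M06-2X/6-311+G(d,p)//B3LYP-D3(BJ)/def2-SVP raises the barrier, counted from the separated molecules, by 5.2 kcal/mol, both in electronic energy in the gas phase. The third family also appears with two basis sets. Set against B3LYP-D3(BJ)/def2-SVP, ωB97X-D/def2-SVP//B3LYP-D3(BJ)/def2-SVP raises the barrier, counted from the separated molecules, by 3.9 kcal/mol, both in electronic energy in the gas phase. Set against B3LYP-D3(BJ)/def2-SVP, ωB97X-D/6-311+G(d,p)//B3LYP-D3(BJ)/def2-SVP raises the barrier, counted from the separated molecules, by 6.9 kcal/mol, both in electronic energy in the gas phase.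

Now the barriers themselves, in the same order. The starting point of all these shifts is a 7.4 kcal/mol barrier in electronic energy above the separated molecules at B3LYP-D3(BJ)/def2-SVP in the gas phase. Its relative yields a 17.0 kcal/mol barrier in electronic energy above the separated molecules at B3LYP/6-31G(d)//B3LYP-D3(BJ)/def2-SVP in the gas phase. From the second family the calculation finds a 10.2 kcal/mol barrier in electronic energy above the separated molecules at M06-2X/6-31G(d)//B3LYP-D3(BJ)/def2-SVP in the gas phase. The same family's other entry is a 12.6 kcal/mol barrier in electronic energy above the separated molecules at M06-2X/6-311+G(d,p)//B3LYP-D3(BJ)/def2-SVP in the gas phase. The third family opens with an 11.4 kcal/mol barrier in electronic energy above the separated molecules at ωB97X-D/def2-SVP//B3LYP-D3(BJ)/def2-SVP in the gas phase. Its other entry is a 14.3 kcal/mol barrier in electronic energy above the separated molecules at ωB97X-D/6-311+G(d,p)//B3LYP-D3(BJ)/def2-SVP in the gas phase.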